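The forecaster thought first of a cyclic hydrogen shift on seeing `C[CH2:9][NH:4][CH:1](N)[CH3:8]` set beside `C/[CH:9]=[NH+:4]/[CH-:1]N` and `[CH4:8]`. As drawn, the methyl carbon C8 sits on C1, which also carries an amino group and is joined through N4 to the methylene carbon C9 of the ethyl group. In the step, C1-C8 breaks, C9-H9 breaks and C8-H9 forms, and methane leaves. The atoms C9, N4, C1, C8 and H9 close a ring of five atoms at the transition state. The fragment that remains is drawn with a positive formal charge on N4 and a negative formal charge on C1.

The forecaster reasoned that the departing methyl carbon would find no stabilisation while its bond to C1 is given up. It argued that a hydrogen passed between two carbons inside so small a ring should have to travel at an angle that is not linear. The forecaster judged that a charge-separated fragment without any surrounding medium should be costly, and it expected the amino group and N4 to offer only partial relief. From these points a very high barrier was expected. The forecaster concluded that a product lying so high should pull the transition state toward the product side. The bond from C1 to the methyl carbon was therefore expected to be stretched a long way, and the new bond from that carbon to the hydrogen was expected to be forming already at a distance still above a finished bond.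

The geometry comes before the energies. In the starting minimum the optimised structure has C1-C8 at 1.54 Å at the reactant end of the path and C9-H9 at 1.11 Å. At the saddle point the methyl carbon stands away from its former partner, with C1-C8 at 2.54 Å at the transition state. On this distance, the forecast of 2.30 Å for C1-C8 is 0.24 Å shorter than the calculated value. The hydrogen in flight is found between its two carbons, with C9-H9 at 1.38 Å and C8-H9 at 1.46 Å. The forecast of 1.45 Å for C8-H9 is 0.01 Å shorter than the calculated value and counts as a hit. Once methane is complete, the calculation has C8-H9 at 1.10 Å at the product end of the path.

How far has each bond come at that point? A convention is needed here: the bond orders are of Wiberg's kind, in the IAO basis and the charges are IAO charges, at B3LYP-D3(BJ)/def2-SVP. The two bonds that are given up show a bond order of 0.27 for C1-C8 at the transition state and a bond order of 0.50 for C9-H9, and the bond to the methyl carbon shows a bond order of 0.46 for C8-H9. Expressed as progress, C1-C8 has covered 73% of the way to its product bond order, while C9-H9 has covered 47% of the way to its product bond order. For the bond being made, C8-H9 has covered 47% of the way to its product bond order. In the skeleton that stays, the computed values are a bond order of 1.34 for C1-N4 and a bond order of 1.06 for C9-N4. The methyl carbon carries -0.41 e on C8 at the reactant end of the path and -0.63 e on C8 at the transition state. Over the whole set, the three forming and breaking bonds have made 56% of their change in bond order on average. As to where the saddle point lies between the two ends, the blind forecast that the transition state would be late does not hold: this is a central transition state.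

The energies remain, and for them the level is ωB97M-V/def2-TZVP//B3LYP-D3(BJ)/def2-SVP in the gas phase and the energies are given in electronic energy, unless something else is named; a barrier is counted from the minimum at the reactant end of the path. Between the two minima the calculation finds a reaction energy in electronic energy between the minima at the two ends of the path at ωB97M-V/def2-TZVP//B3LYP-D3(BJ)/def2-SVP in the gas phase that comes to 47.7 kcal/mol. The height of the saddle point depends on the functional: the barrier in electronic energy above the minimum at the reactant end of the path in the gas phase, always with the saddle point and the minima on both sides as optimised at B3LYP-D3(BJ)/def2-SVP, comes to 69.2 kcal/mol at B3LYP-D3(BJ)/def2-SVP, 78.2 kcal/mol at M06-2X/def2-TZVP and 78.6 kcal/mol at ωB97M-V/def2-TZVP. For the climb itself, the blind forecast of 84.0 kcal/mol for the barrier in electronic energy above the minimum at the reactant end of the path at ωB97M-V/def2-TZVP//B3LYP-D3(BJ)/def2-SVP in the gas phase lies 5.4 kcal/mol over the calculated value.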